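Start with the ester `C[C:3](=O)[O:8]C[CH:6]=[C:1](C)C`. The acyl carbon C3 carries a methyl group and a carbonyl oxygen, and it is tied through O8 to a methylene group. That methylene sits next to the alkene carbon C6, which bears one hydrogen. The other alkene carbon, C1, carries two methyl groups. In the product `C[C:3](=O)[C:1](C)(C)[C@H:6]1C[O:8]1` the acetyl group stands on C1, which is now a quaternary carbon, and O8 is part of a three-membered ring made of O8, C6 and the old methylene carbon.

Reading one drawing against the other names the bonds. C3-O8 breaks, which frees the acetyl group from the ester oxygen. C3-C1 forms, and C6-O8 forms as well. C1-C6 drops to a single bond. All of this happens in the same step, and at the saddle point the reacting atoms C3, C1, C6 and O8 form a ring of four atoms. The saddle point and the minima on both sides of it were optimised at B3LYP-D3(BJ)/def2-SVP, and the other levels are single points on those geometries.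

How high is the barrier for this acyl shift? How much of the number belongs to the level chosen? To speak of energies a convention is needed: energies are given in electronic energy at B3LYP-D3(BJ)/def2-SVP in the gas phase, unless something else is named, and a barrier is counted from the minimum at the reactant end of the path.

The shifts come before the barriers. For the dispersion term, at B3LYP-D3(BJ)/def2-SVP, in electronic energy, the D3(BJ) dispersion term lowers the barrier, counted from the minimum at the reactant end of the path, by 2.8 kcal/mol. For the change of level, set against B3LYP-D3(BJ)/def2-SVP, M06-2X/def2-TZVP//B3LYP-D3(BJ)/def2-SVP raises the barrier, counted from the minimum at the reactant end of the path, by 5.5 kcal/mol, both in electronic energy in the gas phase.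

Now the barriers themselves, level by level: on the geometries optimised at B3LYP-D3(BJ)/def2-SVP, the saddle point's and those of the minima on both sides, the barrier in electronic energy above the minimum at the reactant end of the path in the gas phase comes to 70.5 kcal/mol at B3LYP-D3(BJ)/def2-SVP, 73.3 kcal/mol at B3LYP/def2-SVP and 76.1 kcal/mol at M06-2X/def2-TZVP.

What does the step cost or return between its two ends? At the geometry's own level the calculation finds a reaction energy of 24.5 kcal/mol in electronic energy between the minima at the two ends of the path at B3LYP-D3(BJ)/def2-SVP in the gas phase. With the dispersion term left out there is a reaction energy of 26.2 kcal/mol in electronic energy between the minima at the two ends of the path at B3LYP/def2-SVP//B3LYP-D3(BJ)/def2-SVP in the gas phase. The remaining single point yields a reaction energy of 20.5 kcal/mol in electronic energy between the minima at the two ends of the path at M06-2X/def2-TZVP//B3LYP-D3(BJ)/def2-SVP in the gas phase.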